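Let us begin with what the forecaster could see, and what it could not. It saw the two structures and the bonds that change, which is where you start too, and it saw no number from the calculation. Here is the step as drawn: `CO[c:8]1o[cH:2][cH:9][cH:4]1.Fc1cc(F)cc([CH:5]=[O:7])c1>>CO[C@@:8]12O[C@@H:2]([CH:9]=[CH:4]1)[O:7][C@@H:5]2c1cc(F)cc(F)c1`. As drawn, from left to right, this step is a hetero-Diels-Alder reaction of a diene with a heterodienophile. Now give the two molecules their names: partner A is `CO[c:8]1[cH:4][cH:9][cH:2]o1`, which bears C2, C4, C8 and C9, and partner B is `[O:7]=[CH:5]c1cc(F)cc(F)c1`, which bears C5 and O7.

What can you read off the drawing? In partner A, a five-membered ring, C8 and C2 both sit next to the ring oxygen, and C8 carries the methoxy group. In partner B, C5 is doubly bonded to O7, and the ring on C5 carries two fluorine atoms. Two bonds must form, C8-C5 and C2-O7. C5-O7 drops to a single bond, C8-C4 and C9-C2 drop to single bonds, and C4-C9 rises to a double bond.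

So what did the forecaster make of this? It reasoned, mistakenly, that the methoxy group would concentrate nucleophilic character at C8, when this donor in fact makes the far end of the diene, C2, the nucleophilic one. It expected the two fluorine atoms to make C5 more electrophilic. C8-C5 should therefore be the better formed of the two new bonds at the saddle point. By the same mistake, the forecaster thought that C2, really the ring's most nucleophilic carbon, would be weakly nucleophilic; it also held that O7 should be a poor electrophile until charge had built up on it, though negative charge would in fact make O7 a nucleophile, not a better electrophile. On the forecaster's reasoning, C2-O7 should therefore stay the longer bond. And the height of the climb? The forecaster reasoned that partner A would have to give up the stabilisation of its ring. It expected a carbonyl group to be reluctant to react without acid activation. Bringing two molecules together should add a penalty in free energy. The forecaster judged that the transition state would be central overall.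

Now turn to the calculation. Unless the sentence names something else, read every energy as free energy (low modes after Grimme, 1 M) at ωB97M-V/def2-TZVP on geometries from B3LYP-D3(BJ)/def2-SVP in the gas phase and every barrier as measured from the separated molecules.

Start with what each partner pays on the way to the saddle point. The 33.8 kcal/mol of electronic energy to distort partner A, the 17.2 kcal/mol of electronic energy to distort partner B and the electronic interaction energy of -28.7 kcal/mol between them add up to the barrier of 22.3 kcal/mol in electronic energy above the separated molecules at B3LYP-D3(BJ)/def2-SVP in the gas phase. The electronic distortion energy of partner A at B3LYP-D3(BJ)/def2-SVP in the gas phase, 33.8 kcal/mol, is larger than that of partner B, 17.2 kcal/mol. And what of the free energy? The climb comes to a 37.6 kcal/mol barrier above the separated molecules, in free energy (low modes after Grimme, 1 M) at ωB97M-V/def2-TZVP//B3LYP-D3(BJ)/def2-SVP in the gas phase. The blind forecast of 27.0 kcal/mol for the barrier in free energy (low modes after Grimme, 1 M) above the separated molecules at ωB97M-V/def2-TZVP//B3LYP-D3(BJ)/def2-SVP in the gas phase lies 10.6 kcal/mol under the calculated value. Beyond the saddle point comes a 15.4 kcal/mol reaction energy between the separate, relaxed molecules of the two sides, in free energy (low modes after Grimme, 1 M) at ωB97M-V/def2-TZVP//B3LYP-D3(BJ)/def2-SVP in the gas phase.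

Next, look at the geometry, beginning with the new carbon-carbon bond. The optimised structure has a C8-C5 distance of 2.01 Å at the transition state. The forecast of 2.05 Å for C8-C5 is 0.04 Å longer than the calculated value and counts as a hit. On to the new carbon-oxygen bond, where you find a C2-O7 distance of 1.84 Å. The forecast of 2.45 Å for C2-O7 is 0.61 Å longer than the calculated value. The guess that C2-O7 would stay the longer bond does not hold: at the saddle point it is the shorter of the two. For scale, the path ends with a C8-C5 distance of 1.61 Å at the product end of the path and a C2-O7 distance of 1.45 Å.

What do the frontier orbitals tell you? The gap from the HOMO of partner A to the LUMO of partner B at B3LYP-D3(BJ)/def2-SVP, 3.1 eV, is smaller than the gap from the HOMO of partner B to the LUMO of partner A at B3LYP-D3(BJ)/def2-SVP, 8.1 eV. How much charge has moved, and how far have the bonds come? The bond orders are of Wiberg's kind, in the IAO basis and the charges are IAO charges, at B3LYP-D3(BJ)/def2-SVP. Partner A has given up 0.34 e of charge at the transition state, and partner B has taken up 0.34 e of charge at the transition state. The bond order of C8-C5 at the transition state, 0.48, and that of C2-O7, 0.49, are about the same. C8-C5 has covered 55% of the way to its product bond order at the transition state, and C2-O7 has covered 53% of the way to its product bond order. On average the two forming bonds stand at 54% of their change in bond order. The saddle point also has a synchronicity of 0.98 at the transition state. And where does it stand on the path? The blind forecast that the transition state would be central holds: the saddle point is central.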